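I start with what is drawn. The molecule is `CC[B:5](CC)[C@H:6]1[CH:8]=[CH:4][CH:3]=[C:1]1C(F)F`. The ring has five carbons. C6 is its one saturated carbon, and it carries a hydrogen and the diethylboryl group, whose boron is B5. On one side of C6 stands C8, which carries a hydrogen. On the other side stands C1, which carries the difluoromethyl group. The ring double bonds are drawn at C8-C4 and C3-C1, and C4-C3 joins them. That makes C8 and C1 the two ends of the diene, and C6 links those ends. Boron has two neighbouring carbons to move to. I take them one at a time.

Here is the shift away from the group: `CC[B:5](CC)[C@H:6]1[CH:8]=[CH:4][CH:3]=[C:1]1C(F)F>>CC[B:5](CC)[C@@H:8]1[CH:6]=[C:1](C(F)F)[CH:3]=[CH:4]1`. B5-C8 forms and B5-C6 breaks. Around the ring, C8-C4 drops to a single bond and C4-C3 rises to a double bond. C3-C1 drops to a single bond and C6-C1 rises to a double bond. In this product C8 is the saturated carbon and holds boron, while the difluoromethyl group stands on a double-bond carbon.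

Here is the shift onto the substituted carbon: `CC[B:5](CC)[C@@H:6]1[CH:8]=[CH:4][CH:3]=[C:1]1C(F)F>>CC[B:5](CC)[C:1]1(C(F)F)[CH:6]=[CH:8][CH:4]=[CH:3]1`. The reactant is drawn here as the mirror image of the one above, but either enantiomer can take either path. B5-C1 forms and B5-C6 breaks. This time C1-C3 drops to a single bond and C3-C4 rises to a double bond. C4-C8 drops to a single bond and C6-C8 rises to a double bond. In this product C1 is the saturated carbon, and it holds boron and the difluoromethyl group on the one atom.

The fork is clear to me now. The bond that breaks is the same on both paths, and the new bond to boron goes to a different carbon. What is open? How far have the bonds to boron come at each transition state? How high is each barrier? Does either path stand apart from the other?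

I begin with the bonds. The bond orders are of Wiberg's kind, in the IAO basis, at B3LYP-D3(BJ)/def2-SVP. I follow boron along the first path. B5-C8 has made 58% of its change in bond order at the transition state of the shift away from the group path, and B5-C6 has made 49% of its change in bond order. I move to the second path. B5-C1 has made 56% of its change in bond order at the transition state of the shift onto the substituted carbon path, and B5-C6 has made 42% of its change in bond order.

Now I need energies. Unless something else is named, barriers are counted from the reactant at its lowest located minimum and given in electronic energy, in the gas phase, at ωB97M-V/def2-TZVP//B3LYP-D3(BJ)/def2-SVP. Both paths start from the same bonded skeleton, and I count each barrier from there. How high are they? The barrier in electronic energy above the reactant at its lowest located minimum at ωB97M-V/def2-TZVP//B3LYP-D3(BJ)/def2-SVP in the gas phase on the shift away from the group path, 6.1 kcal/mol, and that on the shift onto the substituted carbon path, 6.9 kcal/mol, are about the same. I put the two side by side. The barrier in electronic energy above the reactant at its lowest located minimum at ωB97M-V/def2-TZVP//B3LYP-D3(BJ)/def2-SVP in the gas phase of the shift onto the substituted carbon path and that of the shift away from the group path lie 0.8 kcal/mol apart, which counts as about the same. That settles the fork for me. The shift away from the group path and the shift onto the substituted carbon path lie too close to name a winner.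

What sets the two transition states apart? I ask one thing at a time. Where do they stand along their paths? The transition state is central in both paths. How far have the bonds to boron come on average? The mean share of their change in bond order that the two forming and breaking bonds have made at the transition state of the shift away from the group path, 54%, and that at the transition state of the shift onto the substituted carbon path, 49%, are about the same. What of the breaking bond alone? The share of its change in bond order that B5-C6 has made at the transition state of the shift away from the group path, 49%, is larger than that at the transition state of the shift onto the substituted carbon path, 42%. How evenly do the forming and breaking bonds move? The synchronicity at the transition state of the shift away from the group path, 0.92, is larger than that at the transition state of the shift onto the substituted carbon path, 0.85.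

I turn to the two products. The reaction energy in electronic energy between the reactant and the product, each at its lowest located minimum at ωB97M-V/def2-TZVP//B3LYP-D3(BJ)/def2-SVP in the gas phase on the shift away from the group path, 1.6 kcal/mol, is lower than that on the shift onto the substituted carbon path, 2.8 kcal/mol.

One pair of barriers remains. The barrier in electronic energy above the reactant at its lowest located minimum at B3LYP-D3(BJ)/def2-SVP in the gas phase on the shift onto the substituted carbon path, 9.0 kcal/mol, is higher than that on the shift away from the group path, 7.6 kcal/mol.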